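In the open chain of `C/[C:1](=[N:5]\C1CC1)[N-:3][N+:4]#[C:7]C1CCC1`, C1 carries a methyl group and is doubly bonded to N5, which bears a cyclopropyl group. C1 is also joined to N3, which holds the formal negative charge. N3 is joined to N4, which holds the formal positive charge and is triply bonded to C7, and C7 carries a cyclobutyl group. The product `C[c:1]1[n:5](C2CC2)[c:7](C2CCC2)[n:4][n:3]1` contains a five-membered ring with three nitrogen atoms. The step drawn here, read from left to right, is a ring closure of an N-imidoyl nitrile imine to a 4H-1,2,4-triazole.

C7-N5 is the new bond that closes the ring. Drawn with localised bonds, C1-N5 drops to a single bond, C7-N4 drops to a double bond and N3-C1 rises to a double bond. Throughout, by bond order is meant the Wiberg bond order in the IAO basis, by charge the IAO charge, at B3LYP-D3(BJ)/def2-SVP. How far apart are C7 and N5 at the saddle point, and how much of the new bond exists there? What has happened to the bonds around the ring? What charges do the two reacting ends carry? How high is the climb, and where does the step end?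

The calculation locates a saddle point with a single imaginary frequency of 158i cm-1. The structure there has a C7-N5 distance of 2.48 Å at the transition state and a C7-N5 bond order of 0.18. C7-N5 has covered 11% of the way to its product bond order. This is an early transition state. Around the ring, the optimised structure has a C1-N5 bond order of 1.68 at the transition state, an N3-C1 bond order of 1.16 and a C7-N4 bond order of 2.24.

Turning to the two reacting ends, the calculation assigns C7 with a charge of 0.06 e at the reactant end of the path and N5 with a charge of -0.37 e. Beside these stand C7 with a charge of 0.12 e at the transition state and N5 with a charge of -0.35 e.

The energies remain. Unless something else is named, barriers are counted from the reactant at its lowest located minimum and given in electronic energy, in the gas phase, at ωB97M-V/def2-TZVP//B3LYP-D3(BJ)/def2-SVP. The climb to the saddle point comes out as a 4.1 kcal/mol barrier in electronic energy above the reactant at its lowest located minimum at ωB97M-V/def2-TZVP//B3LYP-D3(BJ)/def2-SVP in the gas phase. A continuum medium can be tried on the same step: at B3LYP-D3(BJ)/def2-SVP, in electronic energy, the SMD (solvation model based on density) continuum model of acetonitrile in place of the gas phase moves the barrier, counted from the reactant at its lowest located minimum, by 0.3 kcal/mol: the two values count as about the same. The step ends with a -62.0 kcal/mol reaction energy in electronic energy between the reactant and the product, each at its lowest located minimum at ωB97M-V/def2-TZVP//B3LYP-D3(BJ)/def2-SVP in the gas phase.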